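Reading the drawn reactant, `CC(C)[C:8]1=[CH:1][C:7](=O)[C@@H:6]1C#N`, the isopropyl group sits on C8 and the cyano group on C6, and both of these carbons are reacting atoms. C6 also carries one hydrogen and is the stereocentre of the molecule. C1 carries one hydrogen and no other substituent, and C7 carries the carbonyl oxygen. The molecule has a four-membered ring holding one carbonyl group and one carbon-carbon double bond. Going round that ring: C8 is double-bonded to C1, C1 is joined to C7, C7 is joined to C6, and C6 closes back onto C8. So the carbon with the cyano group has the carbonyl carbon as one ring neighbour and the carbon with the isopropyl group as the other.

In this step the ring opens: C7-C6 breaks. No new connection between atoms appears, and the other three changes are changes of bond order along the remaining chain. C7-C1 rises to a double bond, C8-C6 rises to a double bond, and C1-C8 drops to a single bond.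

The product is the open chain `CC(C)/[C:8]([CH:1]=[C:7]=O)=[CH:6]\C#N`. C8 now stands at a branch point, keeping the isopropyl group, with a single bond to C1 and a double bond to C6. C6 keeps its hydrogen and the cyano group and is a stereocentre no longer. The stereochemistry now lies in the double bond: as drawn, the cyano group is on the same side of it as the isopropyl group, opposite C1. C1 keeps its hydrogen, and C7 keeps its oxygen, now as the end of a cumulated pair of double bonds running from C1 through C7 to the oxygen.

42 reactions that we have computed ourselves make up a card of this reaction's class: each, as drawn, an electrocyclic ring opening of a cyclobutenone to a vinylketene, each with a path that joins its two ends; all of them are computed here along the path that forms the new stereogenic double bond in the (E) form, and have an alkyl group as their varied group. The level is ωB97M-V/def2-TZVP//B3LYP-D3(BJ)/def2-SVP in the gas phase, the energies are electronic, and a barrier counts from the minimum at the reactant end of the path. The card's median barrier is 29.1 kcal/mol, and eight of ten of its barriers lie between 25.0 kcal/mol and 33.3 kcal/mol. Tried on its own members, each left out in turn, the median of the others misses the calculated barrier by 2.5 kcal/mol on the mean; 48% of these estimates lie within two kcal/mol. The card's estimate for this reaction, made without it, comes to 29.1 kcal/mol. Computed for this reaction itself, the barrier is 21.7 kcal/mol. Among the card's barriers this one lies under the lower end of the span that holds eight of ten. The estimate came out 7.4 kcal/mol too high, a miss larger than the card's mean error of 2.5 kcal/mol. At the saddle point, for C7-C6 eight of ten of the card's reactions have 2.09 Å to 2.19 Å, the card estimates 2.11 Å, and the calculation gives 2.12 Å. Judged by how far the bond changes have come, the transition state is central.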